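What is the barrier of this step, and what does that number stand for? In `c1c(c(c(cc1F)F)-c1c(c2[n:5]ccnc2nc1F)NC(C)(C)C)F.[CH3:4][Br:3]>>n1c2c([n+:5]([CH3:4])cc1)c(NC(C)(C)C)c(-c1c(cc(cc1F)F)F)c(F)n2.[Br-:3]`, the bond N5-C4 forms and the bond C4-Br3 breaks. The step is a displacement of halide from an alkyl halide by a pyridine-type nitrogen. N5 is one of three ring nitrogens in the fused rings of the substrate, and its neighbours in that ring are two carbons. The tert-butylamino group, the trifluorophenyl ring and the ring fluorine keep all their bonds as drawn. In the reactants, C4 carries three hydrogens and Br3, and both molecules are neutral. In the products, N5 carries the methyl group and a positive formal charge, and Br3 stands alone as bromide.

How high does the saddle point between these two sides stand? Does that height change with the kind of energy? And from which zero is it counted? One convention comes in here: the zero is the separate molecules, with gas-phase electronic energy, except where stated. Both energies and geometries were produced by OrbMol v2, which is a neural network potential. The bare electronic energy comes next, and for this step the calculation gives a 39.7 kcal/mol barrier above the isolated molecules, in electronic energy. The path began from a single initial conformer.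

Now the kind of energy. The treatment of low modes after Grimme places the entropy of each vibration between that of a harmonic oscillator and that of a free rotor, the softer vibrations lying closer to the rotor, while zero-point energy and enthalpy stay harmonic. Free energy (Grimme's treatment of low modes, 298 K, 1 atm) instead of electronic energy lifts the barrier counted from the isolated molecules by 13.0 kcal/mol. The step then has a 52.7 kcal/mol barrier above the separated molecules, in free energy.

What about the zero? Two partners offer a second one, with the molecules bound to each other. The computation finds a 46.5 kcal/mol barrier above the partners' complex, in electronic energy. The electronic barrier is 6.8 kcal/mol higher from the complex of the two partners than from the isolated molecules. In free energy, the step has a 48.2 kcal/mol barrier above the complex of both partners, in free energy. The potential was built to copy ωB97M-V/def2-TZVPD.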